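The bonds to make and break come straight from the drawing, `COC(=O)c1ccc([C:8]2=[CH:1][CH2:4]O[CH2:7]2)cc1>>COC(=O)c1ccc(-[c:8]2[cH:1][cH:4]o[cH:7]2)cc1.[H][H]`: H4-H7 has to be made, and H4-C4 and C7-H7 have to be broken. As drawn, from left to right, this step is a loss of dihydrogen from a five-membered ring (a 1,4-elimination across the ring).

On the left stands the starting material, `COC(=O)c1ccc(C2=CCOC2)cc1`, a dihydrofuran with a benzene ring on one of its alkene carbons. On the right stand the furan `COC(=O)c1ccc(-c2ccoc2)cc1` and dihydrogen, `[H][H]`.

Walk round the ring of the starting material. It is five-membered, with four carbons and one oxygen: C8, C1, C4, the ring oxygen, C7, and back to C8. C8 and C1 share the one double bond of this ring. C1 carries one hydrogen. C8 carries none and bears the benzene ring instead. C4 and C7 are the two saturated ring carbons, and each of them carries two hydrogens: H4 and one other on C4, H7 and one other on C7. Each gives up one hydrogen and keeps the other. C4 and C7 are both bonded directly to the ring oxygen, one on each side of it, so both departing hydrogens stand on carbons next to that oxygen. The oxygen keeps its two single bonds to carbon.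

With those two hydrogens gone, the double bonds of the ring have to be redrawn. C4-C1 rises to a double bond. C8-C7 rises to a double bond. C1-C8 drops to a single bond. The ring of the product therefore has two double bonds where the starting material has one, and its carbons C1, C4 and C7 each carry one hydrogen.

The two carbons that give up hydrogen differ in their surroundings as drawn. C7, which gives up H7, has C8 as its carbon neighbour, and C8 bears the aryl group. C4, which gives up H4, has C1 as its carbon neighbour, and C1 bears a hydrogen. The aryl group is a benzene ring with a methyl ester group in the para position to the furan-forming ring. Neither the ester group nor any atom of the benzene ring takes part in a bond change in this step. The starting material is one molecule, and the products are two: the furan and dihydrogen.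

Counted from the minimum at the reactant end of the path, the energies are electronic, at B3LYP-D3(BJ)/def2-SVP in the gas phase; how far a bond has come is measured by the share made of its change in Wiberg bond order from end to end of the path. 51.3 kcal/mol is the barrier, +12.5 kcal/mol the reaction energy. The saddle point in numbers: H4-H7 1.06 Å (bond order 0.42), H4-C4 1.52 Å (bond order 0.45) and C7-H7 1.50 Å (bond order 0.47). At the saddle point the three forming and breaking bonds have come 48% of their way on the mean; its class, 128 steps computed alike, has a median of 47%, with eight of ten from 45% to 55%: this step lies inside that span. These steps split at their median reaction energy, +10.1 kcal/mol: the less uphill half has its saddle points at a median of 45%, the other half at 48%: in this class the bonds have come less far at the saddle points of the less uphill steps; this step is of the more uphill half. Beside two other classes computed alike, from the most downhill on, each with its median reaction energy and the median of how far the bonds have come at its saddle points: a 1,3-dipolar cycloaddition of an azomethine imine to an alkene, 120 steps: -37.5 kcal/mol, 31%; a ring closure of an alpha-diazoimine to a 1,2,3-triazole, 54 steps: -22.4 kcal/mol, 20%; this step's class, 128 steps: +10.1 kcal/mol, 47%. A next step of this step's class has 8 points to allow for around the class's median: eight of ten or more of its steps keep within that; less far the less uphill that next step is.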